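A: The structures first: `C[NH:8][CH2:4]/[N:2]=[CH:1]\N>>C[NH:8][C@@H:1](N)[N:2]=[CH2:4]`. The forecaster thought of a nitrogen migrating across a three-atom frame.

B: Read the drawing for me. Which atoms are involved?

A: In the reactant N8 sits on C4, a carbon with two hydrogens, and its other neighbour is N2. C1 carries one hydrogen, an amino group and a double bond to N2. In the product N8 sits on C1, which now has four singly bonded neighbours, and C4 has become a methylene end joined to N2 by a double bond. Reading off the changes, N8-C1 forms, C4-N8 breaks, C1-N2 drops to a single bond and C4-N2 rises to a double bond.

B: How did the forecaster picture the atoms on the way across?

A: The forecaster pictured N8 bridging both carbons, with N8, C4, N2 and C1 closed into a four-membered ring. It reasoned that the lone pair on N8 would add to the amidine carbon C1 as C4-N8 came apart heterolytically.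

B: What price did it attach to that arrangement?

A: The forecaster judged a cyclic arrangement with two partial bonds and a poorly aligned lone pair to be costly. The forecaster inferred a figure for the barrier from that cost.

B: And where along the path did it place the saddle point?

A: The forecaster reasoned that the reactant would be favoured for its conjugated amidine, and that the transition state should sit late. It expected a partial length for each bond, with C4-N8 slightly longer than N8-C1.

B: Now the calculation. What kind of point is this saddle?

A: The optimised structure has a single imaginary frequency of 468i cm-1, and the reacting atoms form a ring of four atoms. The path runs in one stage.

B: Take the bond being made. What are its lengths?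

A: The path closes on N8-C1 measuring 1.45 Å at the product end of the path. The transition state has N8-C1 measuring 1.62 Å at the transition state. The forecast of 1.95 Å for N8-C1 came out 0.33 Å too long.

B: And the bond being broken?

A: The reactant structure has C4-N8 measuring 1.47 Å at the reactant end of the path. Next comes C4-N8 measuring 1.77 Å at the transition state. The forecast of 2.05 Å for C4-N8 came out 0.28 Å too long. Side by side, N8-C1 at the transition state, 1.62 Å, is shorter than C4-N8, 1.77 Å.

B: Is there anything beyond lengths to go on?

A: There is electronic detail: the charges are IAO charges and the bond orders are of Wiberg's kind, in the IAO basis, at B3LYP-D3(BJ)/def2-SVP. On that footing the transition state shows N8-C1 with a bond order of 0.80 at the transition state and C4-N8 with a bond order of 0.64.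

B: What of the two bonds around N2?

A: The same structure has C1-N2 with a bond order of 1.10 and C4-N2 with a bond order of 1.33.

B: How far along are the forming and the breaking bond?

A: N8-C1 has made 79% of its change in bond order, and C4-N8 has made 36% of its change in bond order. The two forming and breaking bonds have made 57% of their change in bond order on average. The blind forecast that the transition state would be late does not hold: this is a central transition state.

B: What does the motion at the saddle look like?

A: Turning to the vibration, C4-N8 makes up 97% of the stretching of the two forming and breaking bonds in the imaginary mode, while N8-C1 makes up 3% of the stretching of the two forming and breaking bonds in the imaginary mode.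

B: And the charges on the atoms that trade partners?

A: The migrating nitrogen has N8 with a charge of -0.40 e at the reactant end of the path, then N8 with a charge of -0.24 e at the transition state. The carbon receiving it has C1 with a charge of 0.13 e at the reactant end of the path, then C1 with a charge of 0.22 e at the transition state.

B: Now the energies. On what footing are they given?

A: For everything that comes next, unless something else is named, an energy here is an electronic energy at ωB97M-V/def2-TZVP on geometries from B3LYP-D3(BJ)/def2-SVP in the gas phase, and a barrier is counted from the minimum at the reactant end of the path.

B: How do the two ends of the step compare?

A: For the overall step there is a reaction energy of 11.4 kcal/mol in electronic energy between the minima at the two ends of the path at ωB97M-V/def2-TZVP//B3LYP-D3(BJ)/def2-SVP in the gas phase.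

B: And how high is the climb to the saddle point?

A: Keeping the structures of the saddle point and of the minima on both sides as B3LYP-D3(BJ)/def2-SVP gave them, the barrier in electronic energy above the minimum at the reactant end of the path in the gas phase is 67.4 kcal/mol at B3LYP-D3(BJ)/def2-SVP, 65.6 kcal/mol at M06-2X/def2-TZVP and 64.2 kcal/mol at ωB97M-V/def2-TZVP. The blind forecast of 40.0 kcal/mol for the barrier in electronic energy above the minimum at the reactant end of the path at ωB97M-V/def2-TZVP//B3LYP-D3(BJ)/def2-SVP in the gas phase came out 24.2 kcal/mol too low.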